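`C[C@@H:5]1[CH:7]=[C:3](C(F)(F)F)[CH2:9][O:4][C:2]1=O>>C/[CH:5]=[CH:7]\[C:3](C(F)(F)F)=[CH2:9].O=[C:2]=[O:4]`

`CO[C:3]1=[CH:7][C@H:5](C)[C:2](=O)[O:4][CH2:9]1>>CO[C:3](/[CH:7]=[CH:5]\C)=[CH2:9].O=[C:2]=[O:4]`

The pair shown is made of two reactions of a single class: from left to right as drawn, a retro-hetero-Diels-Alder loss of carbon dioxide from a 3,6-dihydro-2-pyranone to a diene each time.

The trifluoromethyl member and the methoxy member share one frame: the left-hand side is a single molecule with a six-membered ring of five carbon atoms and one oxygen atom, and the right-hand side is two molecules, an open-chain diene and carbon dioxide. The ring atoms in sequence are C2, C5, C7, C3, C9 and O4, with a double bond between C7 and C3, a carbonyl oxygen on C2 and a methyl group on C5. Two ring bonds break in each reaction, C5-C2 and C9-O4. C2, O4 and the carbonyl oxygen make up the carbon dioxide, where O4-C2 rises to a double bond. The other four ring atoms make up the diene chain: C5-C7 and C3-C9 each rise to a double bond, and C7-C3 drops to a single bond. The one group that is changed stands on C3, a trifluoromethyl group in the trifluoromethyl member and a methoxy group in the methoxy member. C3 is itself an atom whose bonds change, and it is next to C9, an atom of a breaking bond. On the right-hand side the group stands on the diene carbon between C7 and the methylene end C9.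

What is compared throughout is the reaction energy at B3LYP-D3(BJ)/def2-SVP in the gas phase; reactants and products keep the structures optimised at B3LYP-D3(BJ)/def2-SVP, where their harmonic frequencies are computed as well; both reaction energies are defined alike: the difference between the separate, relaxed molecules of the two sides, with the left-hand side subtracted; reaction energies are ranked with their signs, the more negative being the lower, and not ranked at 1.0 kcal/mol or less apart; in the free energies the temperature is 298.15 K and each molecule is an ideal gas at 1 atm; both reactions split one molecule into two; the entropy gained with the new free motion enters only the free energy, with a minus sign.

The trifluoromethyl member has a reaction energy of 3.4 kcal/mol in electronic energy, the methoxy member one of 0.9 kcal/mol, so that the methoxy member lies 2.5 kcal/mol lower.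

For the reaction energy in free energy the calculation returns -11.4 kcal/mol for the trifluoromethyl member and -13.9 kcal/mol for the methoxy member: the methoxy member is lower in reaction energy by 2.5 kcal/mol.

Subtracting the trifluoromethyl member's reaction energy from the methoxy member's gives the energy of a formal exchange: the methoxy member's reaction forwards, the trifluoromethyl member's backwards.

The step from electronic energy to free energy changes the reaction energy of the trifluoromethyl member by -14.8 kcal/mol and that of the methoxy member by -14.8 kcal/mol; the difference is -2.5 kcal/mol both times: unchanged to the tenth.

From 247 reactions of this class 300 pairs were formed and counted: one reaction energy shifts by 14.4 kcal/mol and a pair's difference by 0.5 kcal/mol (median sizes); in eight pairs out of ten the difference changes by 1.2 kcal/mol at most; a lower member can be named in electronic energy in 215 pairs: in free energy the same member is lower in 176, the other in 1, and the call is too close in 38; this pair is part of that count.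

If a further pair from the class is to be judged, take the difference as it stands in electronic energy and use that value in free energy: eight pairs out of ten stay within 1.2 kcal/mol; the lower member stays the lower in 176 of 215 pairs that can be ranked; single reaction energies are shifted at least twice as much, 14.4 kcal/mol against 0.5 kcal/mol in the median; what is measured is the change of the kind of energy, not the error of the harmonic treatment.

The rule holds exactly here: the difference is the same to the tenth at both settings; the methoxy member stays the lower member, in electronic energy and in free energy.

How often such an estimate holds was counted on some computed cases of the class; for further cases it may hold less often.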